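`C[B-:5](C)([CH2:8][CH:1]=[CH2:7])[N+:6](C(F)F)=[CH2:4]`

Six atoms make up the ring in which the bonds change: B5, C8, C1, C7, C4 and N6. The reaction as drawn is `C[B-:5](C)([CH2:8][CH:1]=[CH2:7])[N+:6](C(F)F)=[CH2:4]>>C[B:5](C)[N:6](C(F)F)[CH2:4][CH2:7][CH:1]=[CH2:8]`. As drawn, from left to right, this step is a transfer of the allyl group from boron to the imine carbon within the adduct of an allylborane with an imine, over a ring of six, giving an aminoborane. On the left stands `[CH2:7]=[CH:1][CH2:8][B-:5](C)(C)[N+:6](=[CH2:4])C(F)F`, one molecule with two formal charges, negative on B5 and positive on N6. B5 carries two methyl groups and an allyl group, attached through C8, whose double bond lies between C1 and C7. N6 carries a difluoromethyl group and is joined by a double bond to C4, a methylene end. On the right stands `[CH2:8]=[CH:1][CH2:7][CH2:4][N:6]([B:5](C)C)C(F)F`, which carries no formal charge: an aminoborane with a chain of four carbons on N6, running C4, C7, C1, C8. The new bond is C7-C4, between the terminal carbon of the allyl group and the methylene carbon on N6. C8-B5 breaks, which parts the allyl group from boron at the other end of the three-carbon unit. C1-C7 drops to a single bond and C1-C8 rises to a double bond. N6-C4 drops to a single bond. The level is B3LYP-D3(BJ)/def2-SVP in the gas phase, for geometries and harmonic frequencies too; in this class one molecule becomes another; a reaction energy here is the product side's energy less the reactant side's, taken between the reactant and the product, each at its lowest located minimum; 298.15 K, every species an ideal gas at 1 atm; the entropy term means minus the temperature times the entropy of the product side less that of the reactant side, so lost entropy shows as a plus. For this step the calculation gives a reaction energy of -38.3 kcal/mol in electronic energy and of -37.6 kcal/mol in free energy: its correction is +0.7 kcal/mol. The correction splits into +1.7 kcal/mol from zero-point energy and thermal enthalpy and -1.0 kcal/mol from the entropy term. Class aside, over 17,607 computed steps in which one molecule becomes another, none larger than 26 non-hydrogen atoms, the median of the corrections is +0.1 kcal/mol and four in five fall between -1.6 kcal/mol and +3.1 kcal/mol; for any such step of a class not counted here the rule by the count of molecules lets the electronic reaction energy stand as the estimate; margin 3.0 kcal/mol. The 192 steps counted for this class have their median correction at +1.5 kcal/mol, and four in five of the corrections lie between +0.5 kcal/mol and +2.6 kcal/mol; this step lies inside that range. For a further step of the class: add 1.5 kcal/mol to its electronic reaction energy to obtain the one in free energy; margin 1.1 kcal/mol, and at least four in five of the counted corrections lie that near the median; both margins are on the correction between the two kinds of energy, neither on the level's own error; this class's margin exceeds half of its median correction (1.1 kcal/mol against 1.5 kcal/mol): four in five counted steps are corrected the same way, by anything from +0.5 kcal/mol to +2.6 kcal/mol, so the class's rule gives the sign rather than the amount. On this step the rule by the count of molecules adds nothing: -38.3 kcal/mol against -37.6 kcal/mol computed, 0.7 kcal/mol apart, inside the count's margin of 3.0 kcal/mol. The class's rule yields -38.3 kcal/mol plus 1.5 kcal/mol, that is -36.8 kcal/mol, and leaves 0.8 kcal/mol to the computed -37.6 kcal/mol: inside the class's margin of 1.1 kcal/mol; here the rule by the count of molecules comes nearer.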